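Bonds to keep straight in `c1ccc(-[c:4]2nc[cH:2][n:9][n:1]2)cc1.C1CC1[C:7]#[CH:6]>>c1ccc(-[c:4]2nc[cH:2][c:7](C3CC3)[cH:6]2)cc1.[N:9]#[N:1]`: C4-C6 and C2-C7 are the two new ones on the product side, and C4-N1 and N9-C2 are the two that are gone.

The step drawn here, read from left to right, is a Diels-Alder reaction of a triazine or pyridazine with an alkyne in which dinitrogen leaves in the same kinetic step. From the saddle point the path followed at this level leads down to the aromatic ring and dinitrogen and passes the bicyclic adduct's geometry without stopping at a minimum.

Left side, first molecule: a six-membered triazine ring with three nitrogens and three carbons. Going round from C4, the ring runs through an unlabelled nitrogen, an unlabelled carbon bearing hydrogen, C2, N9 and N1, then closes on C4. Three ring bonds separate C4 from C2 along either way round. C4 carries a phenyl group and has N1 as a ring neighbour. C2 carries a hydrogen and has N9 as a ring neighbour. N1 and N9 are bonded to each other and carry no substituent. Left side, second molecule: a terminal alkyne, with C6 and C7 joined by a triple bond. C6 carries a hydrogen. C7 carries a cyclopropyl group, a three-membered carbon ring.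

Right side, first molecule: a pyridine, a six-membered ring with a single nitrogen. In this ring C7 stands where N9 stood, bonded to C2, and C6 stands where N1 stood, bonded to C4. C6 lies between C4 and C7, with the phenyl group on C4 and the cyclopropyl group on C7. Right side, second molecule: dinitrogen, N1 and N9 joined by a triple bond.

The energies are electronic, in the gas phase; by reaction energy is meant the difference between the separate, relaxed molecules of the two sides; the two levels differ in how the energy is computed, not in the structures: the geometries are those of B3LYP-D3(BJ)/def2-SVP. This step's reaction energy reads -92.7 kcal/mol at B3LYP/def2-SVP and -96.6 kcal/mol at B3LYP-D3(BJ)/def2-SVP; that is a shift of -3.9 kcal/mol. Over 156 counted steps of this class, shifts run from -5.6 kcal/mol to -2.8 kcal/mol in eight cases of ten, with a median of -3.9 kcal/mol; among those counted, this step lies inside that span. For a further step of this class, the estimate of the reaction energy at B3LYP-D3(BJ)/def2-SVP is the value at B3LYP/def2-SVP less 3.9 kcal/mol; 1.7 kcal/mol is the margin (how far that span reaches from its median); what the margin covers is the shift's spread among the counted steps, not the error of either level. Worked on this step, -92.7 kcal/mol less 3.9 kcal/mol makes -96.6 kcal/mol: the value at B3LYP-D3(BJ)/def2-SVP, to the tenth.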